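In the step `CC(C)/[CH:3]=[S+:2]/[O-:1].C[C:8]#[C:5]c1ncco1>>CC(C)[C@@H:3]1[S:2][O:1][C:5](c2ncco2)=[C:8]1C`, C3 carries an isopropyl group and one hydrogen, and a double bond joins it to S2, which bears a formal positive charge and is bonded to O1 with its formal negative charge. The second partner, `C[C:8]#[C:5]c1ncco1`, is an alkyne: C8 carries a methyl group, C5 carries an oxazole ring through the ring carbon that stands between the ring's nitrogen and oxygen, and a triple bond joins C8 to C5. The oxazole ring and the isopropyl group stand unchanged on both sides of the arrow, and neither takes part in the bond changes as drawn.

The product `C[C:8]1=[C:5](c2ncco2)[O:1][S:2][C@H:3]1C(C)C` is a ring of five atoms, read round as C3, S2, O1, C5 and C8. C3 keeps its isopropyl group and its hydrogen and is a stereocentre as drawn, C5 keeps the oxazole ring and C8 keeps the methyl group. Two bonds must form to reach this ring: C3-C8 joins the isopropyl-bearing carbon to the methyl-bearing alkyne carbon, and O1-C5 joins the oxygen to the carbon that bears the oxazole ring. C3-S2 drops to a single bond, and C8-C5, triple in the reactant, drops to a double bond. The formal charges on S2 and O1 are gone in the product, where single bonds link S2 to both of its neighbours in the ring.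

All of this happens in one step with one saddle point, at which the reacting atoms form a ring of five atoms. How high does that saddle point stand?

No structure was relaxed in a solvent: each number there rests on single points at the gas-phase geometries and is set against the gas phase; energies are electronic, at B3LYP-D3(BJ)/def2-SVP, the barrier counted from the complex of the two partners; 0.5 kcal/mol or less counts as about the same. For this ring closure the calculation finds a barrier of 20.6 kcal/mol in the gas phase. Acetonitrile leaves the barrier unchanged to the tenth of a kcal/mol in the conductor-like model and leaves it unchanged to the tenth of a kcal/mol in SMD: both count as about the same as in the gas phase. Toluene raises the barrier by 0.1 kcal/mol in the conductor-like model and raises it by 0.2 kcal/mol in SMD: both count as about the same as in the gas phase. Acetonitrile and toluene leave the barrier about where the other does, 0.1 kcal/mol apart, both in the conductor-like model. By charge is meant the IAO charge. As drawn, the labelled atoms are O1, S2 and C3 of `CC(C)/[CH:3]=[S+:2]/[O-:1]` and C5 and C8 of the alkyne, and at them C3-C8 and O1-C5 form, C3-S2 drops to a single bond and C8-C5 drops to a double bond, while S2-O1 is drawn as a single bond on both sides. Signs aside, the labelled atoms bear 0.43 e less charge at the transition state than at the reactant end of the path. In every 100 steps computed alike whose labelled atoms bear over 0.10 e less charge, signs aside, at the transition state, acetonitrile in the conductor-like model lowers the barrier in 31, raises it in 33 and leaves it about the same in 36: this step belongs to the 36 with about the same barrier; in SMD acetonitrile leaves this step's barrier about the same. With the geometries unchanged, a better level, ωB97M-V/def2-TZVP, gives this step a gas-phase barrier of 28.5 kcal/mol.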